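In `[H]/N=[CH:9]\[C:8](=C)C.C[NH:6][CH:5]=O>>[H]/N=[CH:9]\[NH:6]C.C=[C:8](C)[CH:5]=O` the bonds to be made are C5-C8 and N6-C9, and the bonds to be broken are C8-C9 and N6-C5. By its class are meant the steps of two public data sets, computed anew, that share its pattern of bonds formed, broken and changed in order between the same elements. One reactant, `[H]/N=[CH:9]\[C:8](=C)C`, is the imine of methacrolein: C9 carries a hydrogen atom, a double bond to an imine nitrogen that bears a hydrogen atom of its own, and a single bond to C8. C8 is an alkene carbon, joined by a double bond to a methylene end and by a single bond to a methyl group. The other reactant, `C[NH:6][CH:5]=O`, is a formamide: C5 is the carbonyl carbon, with its oxygen and one hydrogen atom, and N6 carries one hydrogen atom and a methyl group. C8-C9 is the single bond between the two unsaturated carbons of the imine, and N6-C5 is the amide bond of the formamide. The carbon-nitrogen double bond at C9, the carbon-carbon double bond at C8 and the carbonyl group at C5 stand as drawn in both reactants and products. Four atoms take part in the exchange of partners. At the saddle point these reacting atoms form a ring of four atoms, in the sequence C5, C8, C9, N6. C5-C8 forms and gives methacrolein, `C=[C:8](C)[CH:5]=O`, in which the carbonyl carbon C5 now bears C8 in place of N6. N6-C9 forms and gives the formamidine `[H]/N=[CH:9]\[NH:6]C`, in which C9 now bears N6 in place of C8, and N6 keeps its methyl group and its hydrogen atom. Electronic energies in the gas phase, barriers from the separated molecules; both levels on geometries from B3LYP-D3(BJ)/def2-SVP. 82.6 kcal/mol at M06-2X/def2-TZVP, 83.9 kcal/mol at ωB97M-V/def2-TZVP: this step's barrier moves by +1.3 kcal/mol between the two. The class's own record, 34 steps computed alike: a median move of +1.3 kcal/mol, eight of ten from +0.6 kcal/mol to +1.8 kcal/mol: this step lies inside that span. The barrier at M06-2X/def2-TZVP with the class's median added came within 0.7 kcal/mol of the barrier at ωB97M-V/def2-TZVP in eight of ten or more of these steps: allow for as much on a next step of the class. For this step too the sum came within the allowance: 83.9 kcal/mol, 0.0 kcal/mol from its barrier at ωB97M-V/def2-TZVP; taken as it is, the barrier at M06-2X/def2-TZVP misses that at ωB97M-V/def2-TZVP by 1.3 kcal/mol; this step is itself among the 34 steps counted.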